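`[c:6]1([O:8]C)[c:1]([c:7](cc(c1)C)[CH3:3])-[c:5]1[n:2]c(C)c(NCCC)c2ccc[cH:9][c:4]12`
`CO[c:12]1cc(C2CC2)c[n:11][c:13]1-[n:10]1[c:14](c(Oc2c(F)cccc2F)c([n:15]1)OC(C)C)[CH3:16]`

The moving part is a single bond between two aromatic rings, C1-C5 in molecule A, `[c:6]1([O:8]C)[c:1]([c:7](cc(c1)C)[CH3:3])-[c:5]1[n:2]c(C)c(NCCC)c2ccc[cH:9][c:4]12`, and N10-C13 in molecule B, `CO[c:12]1cc(C2CC2)c[n:11][c:13]1-[n:10]1[c:14](c(Oc2c(F)cccc2F)c([n:15]1)OC(C)C)[CH3:16]`. In each the step is a biaryl-type turn through the plane. Both axes carry a ring on each side, and each pair of rings includes a ring with nitrogen in it. OrbMol v2 (a neural network potential) gave the energies and structures. The two differ at the axis itself. C1-C5 links carbon to carbon, between a benzene ring and the nitrogen-bearing ring of an isoquinoline, both six-membered. N10-C13 links a nitrogen of a five-membered pyrazole to a carbon of a six-membered pyridine.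

Molecule A is taken first. Of the four atoms beside the axis of molecule A, C6 bears a methoxy group, C7 bears a methyl group, N2 is bare and C4 belongs to a fused ring. Counting the fused ring, three of those four positions carry something beyond the ring atom itself. The propylamino group and the ring methyl group on the carbon beside N2 stand away from the axis. Going through the plane brings C7 of molecule A past N2 and C6 past C4. Both passes happen in the same motion, on opposite edges of the axis. The twist about C1-C5 of molecule A goes from about 70° at the outset to 15° at the top and to about 70° at the finish. At the top the torsion C7-C1-C5-C4 of molecule A comes to 162°. Where C7 of molecule A passes N2, the nearest approach is H3···N2 at 2.37 Å. H9 is the ring hydrogen on the carbon bonded to C4. Where C6 of molecule A passes C4, O8···H9 closes to 1.99 Å at the top. The angle C7-C1-C5 of molecule A moves from 121° through 119° at the top to 121°. At the top C1-C5 of molecule A comes to 1.52 Å; it is 1.49 Å at the outset and 1.49 Å at the finish. The zero is the starting minimum, with gas-phase electronic energy. The passage costs a barrier of 27.2 kcal/mol for molecule A. Each barrier comes from one starting conformer only. The end minus the start of molecule A comes to 0.0 kcal/mol, and the two count as level. The potential approximates ωB97M-V with def2-TZVPD.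

Molecule B has a different set of neighbours. Next to the axis of molecule B, C14 bears a methyl group, N15 is bare, C12 bears a methoxy group and N11 is bare. Two of these four positions carry a group. The cyclopropyl group on the pyridine and the isopropoxy and difluorophenoxy groups on the pyrazole stand away from the axis. Going through the plane brings C14 of molecule B past N11 and N15 past C12. H16 belongs to the methyl group on C14. The twist of one ring against the other of molecule B moves from about 50° through 1° at the top to about 50°. At the top, where C14 of molecule B meets N11, H16···N11 is down to 2.63 Å. Crossing the top takes a barrier of 3.7 kcal/mol for molecule B. End minus start of molecule B comes to 0.5 kcal/mol, and the two count as level. One way over the top was located per molecule, and others may exist. Set side by side, the two results give one comparison. Molecule B passes over a barrier 23.5 kcal/mol lower than that of molecule A. The rings, the fused system and the groups beyond the axis all differ between the drawings. These are different molecules, so a gap in barrier need not come from the axis alone.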